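Student: At the transition state of this step, how much of the new bond is there, how much of the old bond remains, and how high is the barrier? The numbers come from OrbMol v2, a neural network potential.

Tutor: Let us begin with the drawing, and take it slowly. Here is the step: `COc1ccc2n[c:3]([Cl:7])c(/C=C\c3cc(C(F)(F)F)cc(C(F)(F)F)c3)cc2c1.C[S-:6]>>COc1ccc2n[c:3]([S:6]C)c(/C=C\c3cc(C(F)(F)F)cc(C(F)(F)F)c3)cc2c1.[Cl-:7]`

As drawn, the step is an attack of an anionic nucleophile on an aromatic carbon that bears a halogen.

Now read the structures. The substrate has two fused six-membered rings, and one of them contains a ring nitrogen. C3 belongs to that ring, is bonded to the nitrogen and bears Cl7. The ring carbon on its other side carries a carbon-carbon double bond, and the far carbon of that double bond holds a benzene ring with two trifluoromethyl groups. A methoxy group sits on the other fused ring. The methanethiolate carries its negative charge on S6. Compare the two sides of the arrow: C3-S6 forms and C3-Cl7 breaks, and Cl7 appears on the product side as chloride. One bond forms, one breaks, and both are at C3.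

That leaves several open questions. How long are these two bonds at the transition state? How much bonding does each one have there? Which partner gives electrons? What does the step cost?

Begin with the scale for each bond. The two intact bonds show a C3-Cl7 distance of 1.75 Å at the reactant end of the path and a C3-S6 distance of 1.76 Å at the product end of the path. Now look at the saddle point itself, where both bonds to C3 are present in one structure. The optimised geometry has 2.33 Å for C3-S6 and 1.82 Å for C3-Cl7 at the transition state.

Lengths are only part of the answer, so we need a measure of bonding. To fix the terms, bond orders (Wiberg) and charges are from GFN2-xTB. In this structure we find a C3-S6 bond order of 0.43 at the transition state and a C3-Cl7 bond order of 0.88.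

Next, which partner supplies the electrons? In the calculation, the methanethiolate has given up charge at the transition state, and the substrate has taken up charge at the transition state.

Now we can turn to the energies. For these, read free energy (Grimme, 1 atm), gas phase, counted from the complex of the two partners, save where noted.

How high is the climb? The step carries a barrier of 4.7 kcal/mol. Only one starting conformer was followed. A class correction from DFT has the saddle point lowered by three tenths of a kcal/mol.

And where do the products lie? The calculation gives a -32.4 kcal/mol reaction energy between the minima at the two ends of the path. The potential learned from ωB97M-V/def2-TZVPD.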